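Which bond has come further at the transition state of the step below, the one being made or the one being lost, and how high does that transition state lie? The step as drawn is `CC(=O)N(C)[C:9]1=[CH:5]CCC[C@H:6]1[N:2]=[N+:4]=[N-:7]>>CC(=O)N(C)[C:9]1=[CH:6]CCC[C@@H:5]1[N:7]=[N+:4]=[N-:2]`. As drawn, from left to right, this step is a [3,3]-sigmatropic shift of an allylic azide (Winstein rearrangement). The two sides of this step are mirror images of one molecule, which a drawing without stereo marks does not show: the step is degenerate.

The molecule is built on a six-membered carbon ring. One ring carbon, C9, carries an amide nitrogen with a methyl and an acetyl group on it. C9 is double-bonded to C5, and its other ring neighbour, C6, carries the azide through N2, with N4 in the middle of the chain and N7 at its end. N7-C5 forms and N2-C6 breaks, while C9-C5 drops to a single bond and C6-C9 rises to a double bond.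

How long are the two reacting bonds at the saddle point? The optimised structure has 2.17 Å for N7-C5 and 2.28 Å for N2-C6 at the transition state. For reference, the two ends of the path offer N2-C6 measuring 1.48 Å at the reactant end of the path and N7-C5 measuring 1.48 Å at the product end of the path.

How far has each bond come? Here the charges are IAO charges and the bond orders are of Wiberg's kind, in the IAO basis, at B3LYP-D3(BJ)/def2-SVP. N7-C5 has made 35% of its change in bond order at the transition state, and N2-C6 has made 72% of its change in bond order. Along the path N7-C5 lags behind N2-C6. Where, then, does the saddle point lie between the two ends? On average the two forming and breaking bonds stand at 53% of their change in bond order at the transition state, and the transition state is central. The path has a single stage.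

What do the carbon chain and the azide chain look like at this point? The carbons show a bond order of 1.41 for C6-C9 at the transition state and a bond order of 1.39 for C9-C5. The nitrogens show a bond order of 1.95 for N2-N4 and a bond order of 1.86 for N4-N7.

What happens to the charge on the two atoms of the new bond? The path starts with a charge of -0.22 e on N7 at the reactant end of the path and reaches a charge of -0.36 e on N7 at the transition state. For the partner atom, the same comparison sets a charge of -0.16 e on C5 at the reactant end of the path beside a charge of -0.05 e on C5 at the transition state.

How high is the climb? Barriers are counted from the reactant at its lowest located minimum; unless something else is named they are given in electronic energy, in the gas phase, at M06-2X/def2-TZVP//B3LYP-D3(BJ)/def2-SVP. The calculation gives a barrier in electronic energy above the reactant at its lowest located minimum at M06-2X/def2-TZVP//B3LYP-D3(BJ)/def2-SVP in the gas phase that comes to 31.0 kcal/mol. With a continuum medium, going from the gas phase to the SMD (solvation model based on density) continuum model of acetonitrile at B3LYP-D3(BJ)/def2-SVP, in electronic energy, lowers the barrier, counted from the reactant at its lowest located minimum, by 1.5 kcal/mol.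

Where does the step end? It closes with a 0.0 kcal/mol reaction energy in electronic energy between the separate, relaxed molecules of the two sides at M06-2X/def2-TZVP//B3LYP-D3(BJ)/def2-SVP in the gas phase.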